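Two bonds have to be made and one broken in `[H]/N=[C:7](\C/[CH:4]=[N:1]/O)[NH2:8]>>[H]/N=[C:7]1\C[C@H:4]([NH2:8])[N:1]1O`: N8-C4 and C7-N1 form, and C7-N8 breaks. Steps of two public data sets, computed anew, with the same pattern of forming, breaking and order-changing bonds between the same elements make up its class. The reactant is a single open-chain molecule with an amidine at one end and an oxime at the other. C7 is the amidine carbon, and it carries the amino nitrogen N8, an imine nitrogen bearing one hydrogen, and a methylene carbon. That methylene carbon has no label of its own and links C7 to C4. C4 bears one hydrogen and is joined by a double bond to N1, and N1 carries a hydroxyl group. Neither structure as drawn has a formal charge, and one molecule gives one molecule, with every atom of the reactant present in the product. In the same step C4-N1 drops to a single bond. The amino group changes its carbon: N8 is bonded to C7 in the reactant and to C4 in the product, and it has two hydrogens on both sides. C7 exchanges N8 for N1 as its partner, and its imine nitrogen stays in place. No hydrogen changes its atom anywhere in the drawn structures. At the saddle point the reacting atoms C7, N8, C4 and N1 form a ring of four atoms. The product contains a new ring of four atoms, made up of C7, the methylene carbon, C4 and N1. Its C4 is a stereocentre bearing the amino group, and its N1 keeps the hydroxyl group as the substituent outside the ring. Both barriers are electronic energies in the gas phase, counted from the minimum at the reactant end of the path, on geometries from B3LYP-D3(BJ)/def2-SVP. Between M06-2X/def2-TZVP and ωB97M-V/def2-TZVP this step's barrier moves by -1.2 kcal/mol: from 86.0 kcal/mol to 84.8 kcal/mol. That move has a median of -0.8 kcal/mol in its class (101 steps computed alike) and runs from -1.9 kcal/mol to +0.4 kcal/mol in eight of ten: this step lies inside that span. For a next step of this class computed alike: add the class's median to the barrier at M06-2X/def2-TZVP and allow for 1.2 kcal/mol: in eight of ten or more of these steps the sum lay that near the barrier at ωB97M-V/def2-TZVP. This step's own sum, 85.2 kcal/mol, misses its barrier at ωB97M-V/def2-TZVP by 0.4 kcal/mol: within the allowance; without the median added the miss is 1.2 kcal/mol; this step is one of the 101 steps counted.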